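`OC[c:6]1[n:8][n:11][cH:7][n:4][n:2]1.[CH:3]#[CH:1]>>OC[C@:6]12[N:8]=[N:11][C@H:7]([N:4]=[N:2]1)[CH:1]=[CH:3]2`

`OC[c:6]1[n:8][n:11][cH:7][n:4][n:2]1.C[C:3]#[CH:1]>>C[C:3]1=[CH:1][C@H:7]2[N:11]=[N:8][C@:6]1(CO)[N:2]=[N:4]2`

The two reactions drawn here belong to one class: read from left to right, each is a Diels-Alder reaction of an azine with an alkyne.

The single change between the two structures lies on C3: the hydrogen member carries a hydrogen atom there, the methyl member a methyl group. The alkyne of the hydrogen member is ethyne and that of the methyl member is propyne; in both, C1 bears a hydrogen atom. The azine is the same in both members: a tetrazine, a six-membered ring of C6, N8, N11, C7, N4 and N2, with a hydroxymethyl group on C6 and a hydrogen atom on C7. In both reactions two bonds form, C6-C3 and C7-C1, and none breaks. Within the ring, C6-N2, C6-N8, N4-C7 and N11-C7 drop to single bonds, while N2-N4 and N8-N11 rise to double bonds. The triple bond C3-C1 becomes a double bond. The methyl group thus stands directly on a reacting atom, C3, which gains a bond to the hydroxymethyl-bearing C6. Each product is bicyclic: C6 and C7 are the bridgeheads, joined by three two-atom bridges, N8-N11, N2-N4 and C3-C1, each drawn as a double bond.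

The numbers compared are electronic energies in the gas phase; each structure is the one optimised at B3LYP-D3(BJ)/def2-SVP, whatever the level of its energy; gaps of 1.0 kcal/mol or less are left uncalled; for either member a barrier is the height above the separated molecules.

The hydrogen member comes to a barrier of 10.7 kcal/mol at B3LYP-D3(BJ)/def2-SVP, the methyl member to one of 10.9 kcal/mol, a gap of 0.2 kcal/mol: too close to call.

At ωB97M-V/def2-TZVP one finds a barrier of 14.9 kcal/mol for the hydrogen member and of 16.5 kcal/mol for the methyl member; between the two lies a gap of 1.6 kcal/mol, the hydrogen member being the lower.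

With the change of level the hydrogen member's barrier moves by +4.2 kcal/mol and the methyl member's by +5.6 kcal/mol; the methyl member's barrier less the hydrogen member's makes a gap of +0.2 kcal/mol before the change and of +1.6 kcal/mol after, a move of 1.4 kcal/mol.

For the 50 pairs counted in this class, which 50 reactions make up, a gap moves by 0.4 kcal/mol in the median where a barrier moves by 4.1 kcal/mol (sizes alone), and by 1.1 kcal/mol or less in eight pairs of ten; of the 22 pairs whose gap is called at B3LYP-D3(BJ)/def2-SVP, the order at ωB97M-V/def2-TZVP is the same in 20, the reverse in none and too close to call in 2; the count takes in this pair too.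

If a further pair of this class is in question, the estimate of the gap at ωB97M-V/def2-TZVP is the gap at B3LYP-D3(BJ)/def2-SVP, to within 1.1 kcal/mol in eight cases of ten; against a gap's 0.4 kcal/mol, a barrier's own median move is 4.1 kcal/mol: twice as much or more; the 1.1 kcal/mol comes from the spread of the gaps' moves and says nothing of the error of either level.

For this pair the gap's move is 1.4 kcal/mol: beyond the 1.1 kcal/mol that covers eight cases of ten; the order of the two is too close to call at B3LYP-D3(BJ)/def2-SVP and called at ωB97M-V/def2-TZVP, with the hydrogen member the lower.

How often such an estimate holds was counted on some computed cases of the class; for further cases it may hold less often.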